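`O=C(C(F)(F)F)[C:7]1=[CH:5][C@@H:9]2O[C@H:1]1[CH:8]=[CH:2]2`

A trifluoroacetyl group sits on C7: its ketone carbon is bonded directly to C7 and carries the trifluoromethyl group. C7 is doubly bonded to C5, and C5 bears one hydrogen. C1 and C9 are the two bridgehead carbons; each bears one hydrogen and the bridging oxygen. C1 stands next to C7, and C9 stands next to C5. The remaining bridge is the double bond C2-C8, with one hydrogen on each of its carbons; C8 is attached to C1 and C2 to C9. With these labels in place, the step is `O=C(C(F)(F)F)[C:7]1=[CH:5][C@@H:9]2O[C@H:1]1[CH:8]=[CH:2]2>>O=C(C(F)(F)F)[C:7]#[CH:5].o1[cH:9][cH:2][cH:8][cH:1]1`.

As drawn, from left to right, this step is a retro-Diels-Alder loss of an alkyne from a 7-oxanorbornadiene to a furan.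

Which bonds break? Two do: C9-C5 and C1-C7. These are the single bonds that tie the C7-C5 bridge to the two bridgeheads. No new bond forms between atoms that stand apart in the reactant. Every other change is a change of order between neighbours.

Which bonds change their order? On the side of the alkyne, C7-C5 rises to a triple bond. The trifluoroacetyl group stays on C7 and the hydrogen stays on C5. On the other side, C9-C2 gains double-bond character and C8-C1 gains double-bond character, while C2-C8 drops to a single bond.

What becomes of the bridging oxygen? It keeps both of its bonds, the one to C1 and the one to C9. The oxygen, C1, C8, C2 and C9 stay linked in that sequence and close on themselves. The furan is a five-membered ring of one oxygen and four carbons, and each of those carbons bears one hydrogen.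

Are the two breaking bonds alike as drawn? C1-C7 joins a bridgehead to the carbon that bears the trifluoroacetyl group. C9-C5 joins the other bridgehead to the carbon that bears hydrogen alone. The two bonds therefore differ in what stands at their alkene ends.

What comes out of the step? One molecule goes in and two come out: the alkyne `C#CC(=O)C(F)(F)F` and the furan `c1ccoc1`.

At B3LYP-D3(BJ)/def2-SVP in the gas phase: electronic energies, counted from the minimum at the reactant end of the path; a bond's progress is the share made of its change in Wiberg bond order between the path's two ends. The barrier comes to 30.7 kcal/mol, the reaction energy to +13.4 kcal/mol. The saddle point in numbers: C9-C5 1.73 Å (bond order 0.68) and C1-C7 2.60 Å (bond order 0.20). On the mean the two breaking bonds have come 55% of their way at the saddle point; the 90 steps of its class computed alike show a median of 60%, eight of ten between 59% and 62%: this step lies under the lower end of that span. Halved at the median of their reaction energies, +11.2 kcal/mol, these steps show a median of 60% at the saddle points of the less uphill half and of 61% in the other half: within a point of each other: in this class the two halves do not part; this step is of the more uphill half. Taken class by class, 87 classes computed alike: the classes' saddle points lie at a median of 27% in the third with the most downhill median reaction energies (-107.9 kcal/mol to -31.5 kcal/mol), 39% in the middle third, 51% in the third at the uphill end (-9.5 kcal/mol to +39.7 kcal/mol); this step's class, at +11.2 kcal/mol, belongs to the last third; for related steps textbooks know this direction, the more downhill the earlier the saddle point, as the Hammond postulate. A next step of this step's class has 2 points to allow for around the class's median: eight of ten or more of its steps keep within that. This step's barrier is better taken from ωB97M-V/def2-TZVP, which on the same geometries gives 39.0 kcal/mol.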